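`O=[C:4]=[CH2:2].CC(C)(C(F)(F)F)[C:1]#[CH:7]`

Which bonds have to be made here, and which have to give up bond order? Keep the labels C2, C7, C4 and C1 in view as you read the step as drawn: `O=[C:4]=[CH2:2].CC(C)(C(F)(F)F)[C:1]#[CH:7]>>CC(C)(C(F)(F)F)[C:1]1=[CH:7][CH2:2][C:4]1=O`. As drawn, from left to right, this step is a [2+2] cycloaddition of a ketene with an alkyne to a cyclobutenone.

Two bonds form: C2-C7 and C4-C1. What happens to the bonds already there? C2-C4, a double bond in the ketene, drops to a single bond. C1-C7, the triple bond of the alkyne, drops to a double bond.

What is each molecule? On the left you have ketene itself, `[CH2:2]=[C:4]=O`: C2 is a methylene end with two hydrogens, and C4 stands between C2 and the oxygen, doubly bonded to both. Beside it stands the terminal alkyne `[CH:7]#[C:1]C(C)(C)C(F)(F)F`: C7 carries one hydrogen, and C1 carries a carbon that bears two methyl groups and a trifluoromethyl group.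

On the right you have one molecule, `CC(C)([C:1]1=[CH:7][CH2:2][C:4]1=O)C(F)(F)F`. Its ring has four carbons. Where does the oxygen stand? On C4, as a carbonyl oxygen, and C4 is bonded to C1. Where does the substituted carbon stand? On C1, an alkene carbon of the ring with C7 as its partner, and C2 is a ring methylene between C7 and C4.

All energies are electronic energies in the gas phase; both levels are run on one set of geometries, from B3LYP-D3(BJ)/def2-SVP; a reaction energy is the difference between the separate, relaxed molecules of the two sides. This step's reaction energy reads -38.9 kcal/mol at B3LYP/def2-SVP and -44.1 kcal/mol at B3LYP-D3(BJ)/def2-SVP: a shift of -5.2 kcal/mol. For this class (76 counted steps), the median shift is -5.5 kcal/mol and eight of ten fall between -7.5 kcal/mol and -4.1 kcal/mol; among those counted, this step lies inside that span. On a further step of the class, the class's rule gives its reaction energy at B3LYP-D3(BJ)/def2-SVP as the one at B3LYP/def2-SVP less 5.5 kcal/mol, give or take 2.0 kcal/mol, that span's farthest reach from its median; that margin is on the change of level alone. Applied to this step, the rule turns -38.9 kcal/mol into -44.4 kcal/mol (less 5.5 kcal/mol); the calculation at B3LYP-D3(BJ)/def2-SVP has -44.1 kcal/mol; the difference, 0.3 kcal/mol, is inside the margin.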